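How high is the barrier for the addition of the azide `[N-:5]=[N+:3]=[N:6]c1c(F)c(F)c(F)c(F)c1F` to the alkene `[CH2:2]=[C:4](C)C`, and how does that number depend on the kind of energy and the starting point of the count?

The pentafluorophenyl ring sits on N6, one end of the azide; N3 is the central nitrogen and N5 the bare terminal one. C4 carries two methyl groups and C2 is a methylene end. N6-C2 and N5-C4 are the two bonds that form, while C2-C4 and N6-N3 each drop to a single bond. The product holds a five-membered ring.

The forecaster reasoned that the pentafluorophenyl ring would make the azide a better partner for an electron-rich alkene, and that the two methyl groups would raise the alkene's occupied orbital. The forecaster expected a cost from forming a bond at the disubstituted C4. It thought the azide a weak dipole that should need considerable bending. The forecaster judged that the barrier would come from a balance of these effects. For the overall energy, the forecaster reasoned that two new carbon-nitrogen sigma bonds replacing two pi bonds would make the step clearly downhill. It thought that the loss of the azide's stabilisation and the new ring would temper that gain.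

Unless something else is named, an energy here is an electronic energy at ωB97M-V/def2-TZVP on geometries from B3LYP-D3(BJ)/def2-SVP in the gas phase, and a barrier is counted from the separated molecules. The addition has a barrier in electronic energy above the separated molecules at ωB97M-V/def2-TZVP//B3LYP-D3(BJ)/def2-SVP in the gas phase that comes to 19.2 kcal/mol. The blind forecast of 20.0 kcal/mol for the barrier in electronic energy above the separated molecules at ωB97M-V/def2-TZVP//B3LYP-D3(BJ)/def2-SVP in the gas phase was 0.8 kcal/mol too high, which counts as a hit. The overall step has a reaction energy of -31.6 kcal/mol in electronic energy between the separate, relaxed molecules of the two sides at ωB97M-V/def2-TZVP//B3LYP-D3(BJ)/def2-SVP in the gas phase. On this quantity, the blind forecast of -28.0 kcal/mol for the reaction energy in electronic energy between the separate, relaxed molecules of the two sides at ωB97M-V/def2-TZVP//B3LYP-D3(BJ)/def2-SVP in the gas phase was 3.6 kcal/mol too high.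

Now the kinds of energy, one after another. Adding zero-point energy leads to a barrier in electronic energy with zero-point energy above the separated molecules at ωB97M-V/def2-TZVP//B3LYP-D3(BJ)/def2-SVP in the gas phase that comes to 20.3 kcal/mol. Enthalpy comes next, with a barrier in enthalpy above the separated molecules at ωB97M-V/def2-TZVP//B3LYP-D3(BJ)/def2-SVP in the gas phase that comes to 19.8 kcal/mol. The harmonic treatment of free energy brings a barrier in free energy (harmonic, 1 atm) above the separated molecules at ωB97M-V/def2-TZVP//B3LYP-D3(BJ)/def2-SVP in the gas phase that comes to 32.4 kcal/mol. Its molar counterpart is a barrier in free energy (harmonic, 1 M) above the separated molecules at ωB97M-V/def2-TZVP//B3LYP-D3(BJ)/def2-SVP in the gas phase that comes to 30.5 kcal/mol.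

The treatment of low modes after Grimme places the entropy of each vibration between that of a harmonic oscillator and that of a free rotor, closer to the rotor the softer the vibration, while zero-point energy and enthalpy stay harmonic. This treatment yields a barrier in free energy (low modes after Grimme, 1 atm) above the separated molecules at ωB97M-V/def2-TZVP//B3LYP-D3(BJ)/def2-SVP in the gas phase that comes to 33.4 kcal/mol. Its molar counterpart is a barrier in free energy (low modes after Grimme, 1 M) above the separated molecules at ωB97M-V/def2-TZVP//B3LYP-D3(BJ)/def2-SVP in the gas phase that comes to 31.5 kcal/mol.

The count can also start elsewhere. From that second zero, the calculation has a barrier in electronic energy above the complex of the two partners at ωB97M-V/def2-TZVP//B3LYP-D3(BJ)/def2-SVP in the gas phase that comes to 25.5 kcal/mol. The molar free energy with the low-mode treatment has, from the same zero, a barrier in free energy (low modes after Grimme, 1 M) above the complex of the two partners at ωB97M-V/def2-TZVP//B3LYP-D3(BJ)/def2-SVP in the gas phase that comes to 27.4 kcal/mol.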